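The forecaster thought straight away about the five-membered ring and what might leave it. The step as drawn is `CCOC(=O)[C:5]1=[C:2](Cl)[C:3](=O)[C:1](=[O:8])[N:6]1C>>CCOC(=O)/[C:5]([C:2](Cl)=[C:3]=O)=[N:6]\C.[C-:1]#[O+:8]`. As drawn, from left to right, this step is a loss of carbon monoxide from a pyrrole-2,3-dione to an imidoylketene.

What can be read off before any calculation? The ring runs N6, C1, C3, C2, C5 and back to N6. C1 carries O8, C3 carries a second carbonyl oxygen, C2 the chlorine, C5 the ester group and N6 a methyl group. Comparing the two sides, N6-C1 and C1-C3 break, so C1 leaves with O8 as carbon monoxide. In the open chain, N6-C5 rises to a double bond, C3-C2 rises to a double bond and C2-C5 drops to a single bond, while in the carbon monoxide C1-O8 rises to a triple bond.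

What would somebody holding only these drawings conclude? The forecaster reasoned that the amide bond N6-C1 was strong and that the ketene and imine would gain only modest stabilisation. It concluded that those two points would fix the height of the barrier. The forecaster reasoned that repulsion of adjacent dipoles would weaken the bond joining the two carbonyl carbons. C1-C3 should therefore stretch a long way at the transition state. It reasoned that lone-pair donation from nitrogen would strengthen N6-C1. That bond should stretch only moderately. It judged that unequally broken bonds in an unrelaxed chain would give a central transition state.

Each of these claims needs its own number, and the geometry can be tested before any energy. How long is the amide link at each end of the climb? The optimised structures have an N6-C1 distance of 1.39 Å at the reactant end of the path and an N6-C1 distance of 2.18 Å at the transition state. The forecast of 1.75 Å for N6-C1 turned out 0.43 Å too short. The same question goes to the other ring bond of C1. Here the path opens with a C1-C3 distance of 1.56 Å at the reactant end of the path and arrives at a C1-C3 distance of 2.32 Å at the transition state. Concerning this second bond, the forecast of 2.15 Å for C1-C3 turned out 0.17 Å too short.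

Distances alone leave a question open: how much bonding remains at those separations? The charges are IAO charges and the bond orders are of Wiberg's kind, in the IAO basis, at B3LYP-D3(BJ)/def2-SVP. The bond order of N6-C1 at the transition state, 0.25, and that of C1-C3, 0.21, are about the same. What of the bonds that stay in the chain? The saddle point shows an N6-C5 bond order of 1.74 at the transition state, a C3-C2 bond order of 1.48 and a C2-C5 bond order of 1.12. Between the leaving carbon and its oxygen it has a C1-O8 bond order of 2.37.

Where does the charge sit on the atoms concerned? C1 starts the path with a charge of 0.37 e on C1 at the reactant end of the path and reaches the saddle point with a charge of 0.19 e on C1 at the transition state. For C3 the corresponding pair is a charge of 0.31 e on C3 at the reactant end of the path and a charge of 0.43 e on C3 at the transition state. On the nitrogen the calculation has a charge of -0.15 e on N6 at the reactant end of the path and a charge of -0.23 e on N6 at the transition state.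

Does an intermediate interrupt the way from ring to chain? The path runs in one stage. How far has each breaking bond travelled by the highest point? N6-C1 stands at 80% of its change in bond order at the transition state, and C1-C3 stands at 76% of its change in bond order. Over the pair, the two breaking bonds have made 78% of their change in bond order on average. On the position of the saddle point, the blind forecast that the transition state would be central does not hold: the saddle point is late.

That leaves the energy, and any energy needs a convention: unless something else is named, barriers are counted from the reactant at its lowest located minimum and given in electronic energy, in the gas phase, at ωB97M-V/def2-TZVP//B3LYP-D3(BJ)/def2-SVP. What separates the two ends of the step? Between them the calculation places a 33.4 kcal/mol reaction energy between the separate, relaxed molecules of the two sides, in electronic energy at ωB97M-V/def2-TZVP//B3LYP-D3(BJ)/def2-SVP in the gas phase. How much does a surrounding medium matter to the climb? The barrier, counted from the reactant at its lowest located minimum, rises by 3.5 kcal/mol on the way from the gas phase into the SMD (solvation model based on density) continuum model of toluene, at B3LYP-D3(BJ)/def2-SVP, in electronic energy. For the polar case, the barrier, counted from the reactant at its lowest located minimum, rises by 5.5 kcal/mol on the way from the gas phase into the SMD (solvation model based on density) continuum model of acetonitrile, at B3LYP-D3(BJ)/def2-SVP, in electronic energy. A sceptic would also ask how much one method can be trusted, so several are compared on the same structures. With the saddle point and the minima on both sides kept as optimised at B3LYP-D3(BJ)/def2-SVP, the barrier in electronic energy above the reactant at its lowest located minimum in the gas phase comes to 49.5 kcal/mol at B3LYP-D3(BJ)/def2-SVP, 47.5 kcal/mol at B3LYP-D3(BJ)/6-31G(d), 46.4 kcal/mol at M06-2X/6-311+G(d,p), 49.6 kcal/mol at ωB97X-D/6-311+G(d,p) and 45.8 kcal/mol at ωB97M-V/def2-TZVP. The blind forecast of 35.0 kcal/mol for the barrier in electronic energy above the reactant at its lowest located minimum at ωB97M-V/def2-TZVP//B3LYP-D3(BJ)/def2-SVP in the gas phase turned out 10.8 kcal/mol too low.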